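`O=C(O)[C@H:8]1[CH-:1][N@H+:5]1O`

Which bonds have to be made and broken between C1, C8 and N5? Read them off the reaction as drawn: `O=C(O)[C@H:8]1[CH-:1][N@H+:5]1O>>O=C(O)/[CH:8]=[CH:1]\[NH:5]O`. In this step, as in every member of its class, a carbon-nitrogen bond breaks and a carbon-carbon single bond becomes a double bond; the members are steps that start from one molecule, all from a public data set and recomputed here. In the steps of one class the same bonds change and the same ones share an atom; the members have at most 10 non-hydrogen atoms.

What do you have on the left? You have a three-membered ring of C1, C8 and N5, neutral overall, with two formal charges on it. C1 carries the minus charge and one hydrogen. N5 carries the plus charge, one hydrogen and a hydroxy group, bonded through its oxygen. C8 carries one hydrogen and the carboxylic acid group, and the drawing fixes its configuration and that of N5.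

Which bond goes? N5-C8 breaks, and the ring opens. Which bond is made? C1 and C8 are already joined, so nothing new links them; C1-C8 rises to a double bond.

What do you have on the right? You have an open chain with both formal charges gone. The new double bond is drawn cis, with the carboxylic acid group on C8 and the nitrogen on C1 on the same side. N5 is now a neutral nitrogen, bonded to carbon through C1 alone.

Barriers from the minimum at the reactant end of the path, in electronic energy, in the gas phase, on geometries optimised at B3LYP-D3(BJ)/def2-SVP. This step's barrier reads 5.4 kcal/mol at B3LYP/def2-SVP and 5.5 kcal/mol at B3LYP-D3(BJ)/def2-SVP, a move by +0.1 kcal/mol. The class's own record, 87 steps computed alike: a median move of +0.2 kcal/mol, eight of ten from -0.1 kcal/mol to +0.5 kcal/mol: this step lies inside that span. A small median move, +0.2 kcal/mol: the allowance is what to mind; for a next step computed alike expect the barrier at B3LYP-D3(BJ)/def2-SVP within 0.3 kcal/mol of its barrier at B3LYP/def2-SVP plus the class's median: it held in eight of ten or more of these steps. With nothing added this step's barrier at B3LYP/def2-SVP lies 0.1 kcal/mol from the one at B3LYP-D3(BJ)/def2-SVP; the class's median brings it to 5.6 kcal/mol, which is 0.1 kcal/mol off: within the allowance. This step is itself among the 87 steps counted.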